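Notes for later, one reaction to keep: `CC(C)(C)OC(=O)[C@H:6]([C:1]#[CH:2])[O:7][S:9]C>>CC(C)(C)OC(=O)[CH:6]=[C:1]=[CH:2][S@@:9](C)=[O:7]`. C6 is the busy carbon: it carries a hydrogen, the tert-butyl ester group through its carbonyl carbon, the alkyne carbon C1 and the oxygen O7. Next door, C1 is triple-bonded to C2, a terminal alkyne carbon with one hydrogen. O7 is joined to S9, and S9 bears a methyl group. The reactant is an alkyne and a tert-butyl ester in one molecule, with a sulfenate oxygen on the carbon between them. In the reaction, sulfur moves onto the alkyne end: C2-S9 forms and C6-O7 breaks. The atoms C6, O7, S9, C2 and C1 make up the five-atom ring of the transition state. C1-C6 rises to a double bond, C2-C1 goes from triple to double, and O7-S9 rises to a double bond. The product is an allene carrying a sulfoxide: C6 now bears the ester group and a hydrogen, C2 bears S9 and a hydrogen, and S9 bears the methyl group and O7.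
We have computed 35 reactions of this reaction's class ourselves and counted them into a card (a summary in numbers, counted over reactions of one class); as drawn, each of them is a [2,3]-sigmatropic rearrangement of a propargylic sulfenate to an allenyl sulfoxide; they all start from a propargylic methanesulfenate with a group on the alkyne's end carbon or the carbon that bears oxygen, or a propargylic sulfenate with a group on the alkyne's end carbon and a CH2 group on sulfur. The setting: electronic energy, ωB97M-V/def2-TZVP//B3LYP-D3(BJ)/def2-SVP, the gas phase; a barrier is measured from the minimum at the reactant end of the path. The card's barriers have a median of 22.0 kcal/mol; eight of ten lie between 15.6 kcal/mol and 23.9 kcal/mol. Estimating each member by the median of all the others gives a mean absolute error of 1.9 kcal/mol, and 74% of the members come out within two kcal/mol. For this reaction the estimate, the median of the other members, is 22.0 kcal/mol. Computed, this reaction's barrier comes to 22.4 kcal/mol. Held against the range that eight in ten of the card's barriers fill, this barrier lies inside it. At 0.4 kcal/mol too low, the estimate's miss is smaller than the card's mean error of 1.9 kcal/mol. At the saddle point, C2-S9: between 2.08 Å and 2.57 Å in eight of ten of the card's reactions, 2.31 Å by the card's estimate, 2.56 Å in the calculation; C6-O7: between 1.77 Å and 1.97 Å in eight of ten of the card's reactions, 1.93 Å by the card's estimate, 1.92 Å in the calculation.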